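Start with what sits on the reacting atoms in `C[S@@:2](=[O:1])[S:7][CH:8](CC#N)CC#N>>C[S:2][OH:1].N#CC[C:8](CC#N)=[S:7]`: S2 carries a methyl group and the doubly bonded oxygen O1 and is drawn with a defined configuration, S7 links it to C8, and C8 bears H8 plus two identical arms, each a methylene with a cyano group on its end.

The step drawn here, read from left to right, is a syn elimination of a thiosulfinate over five centres, giving a thiocarbonyl compound and a sulfenic acid.

Left side: one molecule, the thiosulfinate, with its two sulfur atoms bonded directly to each other. Right side: two molecules. In the sulfenic acid `C[S:2][OH:1]`, S2 and its methyl group are bonded to O1, and O1 carries the former H8. In the thiocarbonyl compound `N#CC[C:8](=[S:7])CC#N`, S7 sits on C8 between the two arms. Note the bookkeeping: H8 passes from C8 to O1, so H8-C8 breaks and H8-O1 forms. S7-S2 breaks as well, and that bond is the one link between the two product molecules. C8-S7 rises to a double bond. S2-O1 drops to a single bond. At the saddle point the reacting atoms C8, S7, S2, O1 and H8 form a ring of five atoms.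

Barriers are heights above the reactant at its lowest located minimum; the structures are the gas-phase ones throughout, and a solvent model is laid on them in single-point calculations; every barrier here is an electronic energy at B3LYP-D3(BJ)/def2-SVP. This step's barrier is 17.2 kcal/mol in a conductor-like polarizable continuum model of acetonitrile and 16.9 kcal/mol in the SMD (solvation model based on density) continuum model of acetonitrile; that makes a shift of -0.3 kcal/mol. Among the steps counted for the class, 89 in all, the shifts centre on a median of -0.5 kcal/mol, with eight of ten inside -0.7 kcal/mol to -0.3 kcal/mol; this step belongs to those counted and lies at the upper edge of that span. With a further step of the class in view, the estimate of the barrier in the SMD model of acetonitrile is the value in the conductor-like model of acetonitrile less 0.5 kcal/mol, in most cases within 0.2 kcal/mol, the span's greatest distance from the median; the margin speaks of the shift alone and leaves open whether either model is right. On the present step 17.2 kcal/mol less 0.5 kcal/mol comes out at 16.7 kcal/mol; the barrier computed in the SMD model of acetonitrile is 16.9 kcal/mol, and that leaves 0.2 kcal/mol, inside the margin; the barrier in the conductor-like model of acetonitrile, left as it is, lies 0.3 kcal/mol from the value computed in the SMD model of acetonitrile.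

How often such an estimate holds was counted on some computed cases of the class; for further cases it may hold less often.

Oxidised sulfur needs a larger basis than def2-SVP. On the same geometries the more reliable ωB97M-V/def2-TZVP puts this step's gas-phase barrier 10.3 kcal/mol higher than B3LYP-D3(BJ)/def2-SVP does.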